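Notes to self on the rearrangement `C1COC([C:6]#[C:5][CH2:9][O:8][CH:2]=[CH2:3])O1>>C1COC([C:6]([CH2:3][CH:2]=[O:8])=[C:5]=[CH2:9])O1`. On seeing the structures, the forecaster thought of a shift in which all six reacting atoms take part at once. The reactant `[CH2:3]=[CH:2][O:8][CH2:9][C:5]#[C:6]C1OCCO1` has a vinyl ether on one side of O8 and a propargylic methylene, C9, on the other. The alkyne carbon C6 carries a five-membered acetal ring that stays as it is. Reading the two drawings against each other: C3-C6 forms, O8-C9 breaks. The alkyne ends up as an allene and the vinyl ether ends up as an aldehyde, which gives `C=C=C(CC=O)C1OCCO1`.

The forecaster's reasoning, kept brief. The forecaster pictured a cyclic array with both partial bonds present at once, and it reasoned that no charge would separate in a major way. For the barrier, the forecaster argued that a carbon-oxygen single bond has to be given up and that the new bond would have to reach an alkyne carbon that is poorly aligned. The forecaster judged the acetal group on C6 to offer no real help to the developing carbonyl, and it thought the unsubstituted vinyl end would not speed things either. For the geometry, the forecaster expected the breaking bond to be clearly stretched and the forming bond to be still long. On the position of the saddle point, the forecaster reasoned that making an aldehyde should push it toward the reactant side, yet it judged the changes balanced enough that the saddle point would be central.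

Now the calculation, one item at a time, geometry before energy. At the saddle point the reacting atoms form a ring of six atoms, and the path runs in one stage. The new carbon-carbon contact comes with a C3-C6 distance of 2.10 Å at the transition state, on its way to a C3-C6 distance of 1.52 Å at the product end of the path. The blind forecast of 2.28 Å for C3-C6 at the transition state was 0.18 Å too long. The ether bond starts from an O8-C9 distance of 1.42 Å at the reactant end of the path, and the optimised saddle point has an O8-C9 distance of 1.70 Å at the transition state. On this second length, the forecast of 1.95 Å for O8-C9 was 0.25 Å too long.

How far along are the bonds? A convention to keep in mind when rereading: the bond orders are of Wiberg's kind, in the IAO basis and the charges are IAO charges, at B3LYP-D3(BJ)/def2-SVP. The two main bonds show a C3-C6 bond order of 0.38 at the transition state and an O8-C9 bond order of 0.60. The bonds that only change order show a C2-O8 bond order of 1.32, a C9-C5 bond order of 1.32 and a C3-C2 bond order of 1.50. The former triple bond keeps a C5-C6 bond order of 2.34. In terms of progress, C3-C6 stands at 38% of its change in bond order, and O8-C9 stands at 37% of its change in bond order. As for their sequence, along the path O8-C9 and C3-C6 change together, with a synchronicity of 0.98 at the transition state. Where the saddle point lies on the path: the blind forecast that the transition state would be central does not hold: the transition state is early.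

A quick look at the charges on the ether oxygen: O8 goes from a charge of -0.32 e on O8 at the reactant end of the path to a charge of -0.38 e on O8 at the transition state. For the carbon end of the new bond I note a charge of -0.36 e on C3 at the reactant end of the path and a charge of -0.32 e on C3 at the transition state.

Energies come next, and the convention for them needs writing down once: unless something else is named, an energy here is a free energy (low modes after Grimme, 1 M) at ωB97M-V/def2-TZVP on geometries from B3LYP-D3(BJ)/def2-SVP in the gas phase, and a barrier is counted from the minimum at the reactant end of the path. The whole step has a reaction energy of -24.9 kcal/mol in free energy (low modes after Grimme, 1 M) between the minima at the two ends of the path at ωB97M-V/def2-TZVP//B3LYP-D3(BJ)/def2-SVP in the gas phase. A check on the medium: going from the gas phase to the SMD (solvation model based on density) continuum model of acetonitrile at B3LYP-D3(BJ)/def2-SVP, in electronic energy, moves the barrier, counted from the minimum at the reactant end of the path, by 0.9 kcal/mol, which counts as about the same. Another functional, for my own orientation, yields a barrier in free energy (low modes after Grimme, 1 M) above the minimum at the reactant end of the path at B3LYP-D3(BJ)/def2-SVP in the gas phase that comes to 25.0 kcal/mol. The climb that counts for the comparison is a barrier in free energy (low modes after Grimme, 1 M) above the minimum at the reactant end of the path at ωB97M-V/def2-TZVP//B3LYP-D3(BJ)/def2-SVP in the gas phase that comes to 28.9 kcal/mol. The blind forecast of 31.0 kcal/mol for the barrier in free energy (low modes after Grimme, 1 M) above the minimum at the reactant end of the path at ωB97M-V/def2-TZVP//B3LYP-D3(BJ)/def2-SVP in the gas phase was 2.1 kcal/mol too high.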